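Here is the step for you to read: `CC[C@:4]12[CH:2]=[CH:6][C@H:10]([CH2:3][CH2:9]1)[C:7](C#N)=[C:1]2C#N>>CC[c:4]1[cH:2][cH:6][cH:10][c:7](C#N)[c:1]1C#N.[CH2:3]=[CH2:9]`.

As drawn, from left to right, this step is a retro-Diels-Alder loss of an alkene from a bicyclooctadiene to an arene.

What sits at the atoms that react? You find an ethyl group on C4 and a single hydrogen on C10, the two bridgehead carbons of the bicyclic reactant. The neighbouring ring carbons C1 and C7 each carry a cyano group. C3 and C9 are methylene carbons with nothing else attached. Three two-carbon bridges span the bridgeheads: the unsubstituted alkene C2-C6, the dicyano alkene C7-C1, and the saturated pair C3-C9.

And on the product side? You have two molecules there: the arene `CCc1cccc(C#N)c1C#N`, which carries the ethyl group and both cyano groups on one six-membered ring, and ethene, `C=C`.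

Which bonds are gone? Two bonds break, C4-C9 and C10-C3. The pair C3 and C9 is the ethene of the product side, and C3-C9 rises to a double bond.

Which bonds are new? No pair of atoms without a bond on the reactant side has one on the product side. What you find instead is a change in bond character. C4-C2, C4-C1, C6-C10 and C10-C7, drawn single in the reactant, gain double-bond character in the arene ring. C2-C6 and C7-C1, drawn double in the reactant, become ring bonds of that arene.

Energies, geometries and harmonic frequencies alike come from B3LYP-D3(BJ)/def2-SVP, gas phase; a reaction energy here is the product side's energy less the reactant side's, taken between the separate, relaxed molecules of the two sides; throughout this class one molecule becomes two.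

This step's reaction energy is 0.6 kcal/mol in electronic energy and -3.8 kcal/mol with zero-point energy: a correction of -4.4 kcal/mol.

Every vibration keeps some energy even at absolute zero, its zero-point energy; one molecule ends as two, so some vibrations have turned into free motion, and the product side holds less zero-point energy.

Taking every class together, over 8,144 computed steps in which one molecule becomes two, none larger than 24 non-hydrogen atoms, the correction has a median of -3.8 kcal/mol, and four in five lie between -5.0 kcal/mol and -2.4 kcal/mol; without a class to go by, the estimate is the electronic reaction energy less 3.8 kcal/mol, give or take 1.4 kcal/mol.

Counting this class alone, 149 steps give a median correction of -4.4 kcal/mol, four in five between -4.9 kcal/mol and -3.6 kcal/mol; this step lies inside that range.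

With the class known, take 4.4 kcal/mol off a further step's electronic reaction energy to get the one with zero-point energy, with a margin of 0.8 kcal/mol, that range's farthest reach from its median; such a margin covers the correction alone and says nothing of how accurate either reaction energy is.

Here the rule by the count of molecules yields -3.2 kcal/mol and the calculation -3.8 kcal/mol: a gap of 0.6 kcal/mol, inside that rule's margin of 1.4 kcal/mol.

With the class's median, 0.6 kcal/mol less 4.4 kcal/mol, the estimate for this step, -3.8 kcal/mol, meets the computed value to the tenth; the nearer estimate is the class's.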